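The ring in which the bonds change has six atoms, and the transition state is endo, with methyl as the reference group. The step as drawn: `Cl[C:1]1=[CH:5]C[CH:3]=[CH:6]1.C[CH:9]=[S:8]>>C[C@H:9]1[C@@H:3]2C[C@@H:5]([C:1](Cl)=[CH:6]2)[S:8]1`. Going round the ring from the structures: C3, C6, C1 and C5 belong to the chlorinated five-membered ring, S8 and C9 to the thiocarbonyl partner. C3-C9 forms, and C5-S8 forms. C9-S8 drops to a single bond, C3-C6 drops to a single bond, C1-C5 drops to a single bond, and C6-C1 rises to a double bond. Chlorine stays on C1, methyl stays on C9, and the methylene carbon between C3 and C5 ends up as a one-carbon bridge. The step drawn here, read from left to right, is a hetero-Diels-Alder reaction of a diene with a thiocarbonyl compound.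

Open questions for my later self: how high is this barrier? What does "the barrier" stand for, given one saddle point and several ways of counting? Where does it land as the kind of energy changes, and where when the zero moves?

Start with the convention. Unless something else is named, an energy here is an electronic energy at ωB97M-V/def2-TZVP on geometries from B3LYP-D3(BJ)/def2-SVP in the gas phase and a barrier is counted from the separated molecules. On that footing the calculation has a 6.9 kcal/mol barrier at ωB97M-V/def2-TZVP//B3LYP-D3(BJ)/def2-SVP in the gas phase, in electronic energy, above the separated molecules. Everything below belongs to this same saddle point.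

First rung of the ladder: zero-point energy, and there the saddle point carries an 8.9 kcal/mol barrier at ωB97M-V/def2-TZVP//B3LYP-D3(BJ)/def2-SVP in the gas phase, in electronic energy with zero-point energy, above the separated molecules. The next quantity is the heat that the starting molecules take up at constant pressure on reaching the saddle point. Here the computed value is an 8.1 kcal/mol barrier at ωB97M-V/def2-TZVP//B3LYP-D3(BJ)/def2-SVP in the gas phase, in enthalpy, above the separated molecules. Free energy is the next kind, and its harmonic form brings a 21.8 kcal/mol barrier at ωB97M-V/def2-TZVP//B3LYP-D3(BJ)/def2-SVP in the gas phase, in free energy (harmonic, 1 atm), above the separated molecules. Treating the low modes after Grimme brings a 22.1 kcal/mol barrier at ωB97M-V/def2-TZVP//B3LYP-D3(BJ)/def2-SVP in the gas phase, in free energy (low modes after Grimme, 1 atm), above the separated molecules. Then the standard state changes, and the harmonic treatment comes out at a 19.9 kcal/mol barrier at ωB97M-V/def2-TZVP//B3LYP-D3(BJ)/def2-SVP in the gas phase, in free energy (harmonic, 1 M), above the separated molecules. The Grimme treatment at that standard state comes out at a 20.2 kcal/mol barrier at ωB97M-V/def2-TZVP//B3LYP-D3(BJ)/def2-SVP in the gas phase, in free energy (low modes after Grimme, 1 M), above the separated molecules.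

From where is the barrier counted? Everything so far starts at the separated molecules. The two partners also form a complex, and from that zero the saddle point has an 11.8 kcal/mol barrier at ωB97M-V/def2-TZVP//B3LYP-D3(BJ)/def2-SVP in the gas phase, in electronic energy, above the complex of the two partners. Free energy from the same zero gives a 15.8 kcal/mol barrier at ωB97M-V/def2-TZVP//B3LYP-D3(BJ)/def2-SVP in the gas phase, in free energy (harmonic, 1 M), above the complex of the two partners. Counted from the complex of the two partners the barrier in electronic energy at B3LYP-D3(BJ)/def2-SVP in the gas phase is 7.6 kcal/mol higher than counted from the separated molecules. The depth of the complex is no sharp number here: in a double-zeta basis close partners borrow each other's basis functions, and that lowers both the complex and the transition state by a few kcal/mol against the separated molecules.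

Where does the step lead? The path ends at the bicyclic product `C[C@H:9]1[C@@H:3]2C[C@@H:5]([C:1](Cl)=[CH:6]2)[S:8]1`. The step has a reaction energy of -27.8 kcal/mol at ωB97M-V/def2-TZVP//B3LYP-D3(BJ)/def2-SVP in the gas phase, in electronic energy, between the minima at the two ends of the path. It also has a reaction energy of -23.1 kcal/mol at B3LYP-D3(BJ)/def2-SVP in the gas phase, in electronic energy, between the minima at the two ends of the path.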